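Picture the forecaster's first thought on seeing `N[CH:3]1[O:9][CH2:2][CH:6]1N`: a four-membered ring with one oxygen should split across two opposite bonds. You can read the bookkeeping off the drawing yourself. C6-C2 breaks. C3-O9 breaks. C3-C6 rises to a double bond, and C2-O9 rises to a double bond. What leaves is `N/C=C\N` and `C=O`. The reacting atoms are the four atoms of the ring itself.

How evenly would the two breakings proceed? The forecaster reasoned that a perfectly even four-centre splitting is disfavoured by the orbitals, so it expected one bond to run clearly ahead of the other. Which one? Look at where the groups sit. C3 carries an amino group and is also bonded to the ring oxygen O9. The forecaster argued that the nitrogen lone pair could push toward C3 while the carbon-oxygen bond stretches. It expected that bond to be already long at the saddle point, with positive character building at C3 and negative character on O9. The amino group on C6 was thought to help the second breaking, and the forecaster expected C6-C2 to be stretched as well, though by a smaller amount.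

Where along the path would the saddle point lie? The forecaster reasoned that two single bonds are traded for two double bonds, so the overall energy change should be small. It concluded that the transition state should be central. For the height, the forecaster assumed that the two amino groups would make the charge-separating opening cheaper than in a ring without them, and it guessed its barrier on that footing.

Now to the calculation, geometry before energy. In the ring as it starts, the calculation gives a C6-C2 distance of 1.54 Å at the reactant end of the path and a C3-O9 distance of 1.46 Å. At the saddle point it finds C6-C2 at 1.65 Å and C3-O9 at 2.43 Å at the transition state. Lengths are one yardstick; you also want to know how the electrons have moved. A word on terms: by bond order is meant the Wiberg bond order in the IAO basis, by charge the IAO charge, at B3LYP-D3(BJ)/def2-SVP. The calculation gives a C6-C2 bond order of 0.77 at the transition state and a C3-O9 bond order of 0.17. Put as progress, C3-O9 has covered 81% of the way to its product bond order, while C6-C2 has covered 22% of the way to its product bond order. On the sequence, along the path C6-C2 lags behind C3-O9, and along the path the bonds change in one stage. What about the two bonds that stay? The calculation gives a C3-C6 bond order of 1.06 at the transition state and a C2-O9 bond order of 1.28.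

Where does the charge go? On the oxygen the calculation gives -0.46 e on O9 at the reactant end of the path and then -0.70 e on O9 at the transition state. On its former partner it gives 0.20 e on C3 at the reactant end of the path and then 0.14 e on C3 at the transition state. By these charges, the forecaster's guess that positive character would build at C3 does not hold.

How high is the climb? You need the convention before any energy: barriers are counted from the minimum at the reactant end of the path; unless something else is named they are given in electronic energy, in the gas phase, at ωB97M-V/def2-TZVP//B3LYP-D3(BJ)/def2-SVP. With three functionals, the same saddle point gives a barrier in electronic energy above the minimum at the reactant end of the path in the gas phase of 38.5 kcal/mol at B3LYP-D3(BJ)/def2-SVP, 41.6 kcal/mol at M06-2X/def2-TZVP and 41.3 kcal/mol at ωB97M-V/def2-TZVP. For the step as a whole the calculation gives a reaction energy of 11.7 kcal/mol in electronic energy between the minima at the two ends of the path at ωB97M-V/def2-TZVP//B3LYP-D3(BJ)/def2-SVP in the gas phase.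

That leaves the verdicts, item by item. On the carbon-carbon bond: the blind forecast of 1.90 Å for C6-C2 at the transition state came out 0.25 Å too long. On the carbon-oxygen bond: the forecast of 2.20 Å for C3-O9 came out 0.23 Å too short. On the place of the saddle point, the calculation finds that the two breaking bonds have made 52% of their change in bond order on average, and the blind forecast that the transition state would be central holds: the saddle point is central. On the height: the blind forecast of 42.0 kcal/mol for the barrier in electronic energy above the minimum at the reactant end of the path at ωB97M-V/def2-TZVP//B3LYP-D3(BJ)/def2-SVP in the gas phase came out 0.7 kcal/mol too high, which counts as a hit.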